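Notes to self, starting from the drawing. In `C[C:4](=[O:7])[CH-:8][N+:5]#[C:1]C1CCC1>>C[c:4]1[o:7][c:1](C2CCC2)[n:5][cH:8]1` a cyclobutyl ring sits on C1, the carbon at the end of the triple bond to N5, and C8 carries one hydrogen and an acetyl group, whose carbonyl carbon is C4 and whose carbonyl oxygen is O7. The step drawn here, read from left to right, is a ring closure of a C-acyl nitrile ylide to an oxazole.

The left side is a single open-chain molecule, apart from its cyclobutyl ring. It is neutral overall, with a formal plus charge on N5 and a formal minus charge on C8. The reacting chain runs C1, N5, C8, C4, O7, so joining its two ends closes a ring. The right side, `C[c:4]1[cH:8][n:5][c:1](C2CCC2)[o:7]1`, is also a single molecule: an oxazole, a five-membered ring with one oxygen and one nitrogen in it. One bond is new on the product side: C1-O7 forms. No bond is gone outright. The other changes are in bond multiplicity, read with the ring written in alternating single and double bonds. C4-O7 drops to a single bond. C8-C4 rises to a double bond. C1-N5, triple on the left, is double on the right. Neither formal charge remains on the product side.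

The level is B3LYP-D3(BJ)/def2-SVP in the gas phase, for geometries and harmonic frequencies too; the class is one in which one molecule becomes another; for both reaction energies the reactant side's energy is taken off the product side's: a difference between the reactant and the product, each at its lowest located minimum. A correction of +2.4 kcal/mol leads from this step's reaction energy of -39.3 kcal/mol in electronic energy to -36.9 kcal/mol with zero-point energy. The correction is a change in zero-point energy, the energy that every vibration keeps even at absolute zero: no molecule is gained or lost here, so the correction reflects stiffer or softer vibrations, not more or fewer of them. Taking every class together, over 17,607 computed steps in which one molecule becomes another, none larger than 26 non-hydrogen atoms, the corrections have their median at 0.0 kcal/mol; -0.9 kcal/mol to +1.9 kcal/mol holds four in five; for a step whose class is not counted, that gives the rule by the count of molecules: the electronic reaction energy as it stands, margin 1.9 kcal/mol. In this class by itself 54 steps are counted: a median correction of +2.2 kcal/mol, with four in five from +1.8 kcal/mol to +2.5 kcal/mol; this step's own correction lies inside that range. The reaction energy with zero-point energy of a further step of this class is estimated as its electronic reaction energy plus 2.2 kcal/mol, the margin being 0.4 kcal/mol, and at least four in five of the counted corrections lie that near the median; a margin here is on the correction alone, not on the reaction energy's own accuracy. Worked on this step, the rule by the count of molecules keeps -39.3 kcal/mol; the calculation has -36.9 kcal/mol; the two lie 2.4 kcal/mol apart, outside the count's margin of 1.9 kcal/mol. With the class known, -39.3 kcal/mol plus 2.2 kcal/mol comes to -37.1 kcal/mol, which leaves 0.2 kcal/mol to the computed -36.9 kcal/mol, inside the class's margin of 0.4 kcal/mol; here the class's rule comes nearer. With the geometries unchanged, a better level, ωB97M-V/def2-TZVP, gives this step an electronic reaction energy of -47.4 kcal/mol.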